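The formyl member: `c1ccc([N+:2](=[CH2:4])[O-:1])cc1.O=C[CH:3]=[CH2:6]>>O=C[C@@H:3]1[O:1][N:2](c2ccccc2)[CH2:4][CH2:6]1`

The methyl member: `c1ccc([N+:2](=[CH2:4])[O-:1])cc1.C[CH:3]=[CH2:6]>>C[C@@H:3]1[O:1][N:2](c2ccccc2)[CH2:4][CH2:6]1`

The pair shown is made of two reactions of a single class: each time, from left to right as drawn, a 1,3-dipolar cycloaddition of a nitrone to an alkene.

Both reactions start from one and the same nitrone: a phenyl group on N2, a double bond from N2 to the methylene carbon C4, and O1 on N2, with a positive formal charge on N2 and a negative one on O1. Its partner in each case is an alkene, with a methylene end C6 doubly bonded to C3, which carries one hydrogen and the group that varies. The right-hand side of each reaction is one neutral molecule, built around a saturated ring of five atoms: O1, N2, C4, C6 and C3. Two new bonds stand there that the left-hand side lacks: C4-C6 forms between the two methylene carbons, and O1-C3 forms between the oxygen and the substituted alkene carbon. Two double bonds are gone: C4-N2 drops to a single bond, and C6-C3 drops to a single bond. The two formal charges are gone as well. The one group that is changed is the formyl group of the formyl member, which is a methyl group in the methyl member. On the left-hand side it sits on C3, an atom whose bonds change, and on the right-hand side it sits on that same atom, now a ring carbon bonded to O1 and C6.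

Lower means further towards the negative; at 1.0 kcal/mol or less apart, two reaction energies are too close to call; for both members the reaction energy is taken between the separate, relaxed molecules of the two sides, right-hand side less left-hand side; the level B3LYP-D3(BJ)/def2-SVP and electronic energy are common to the four reaction energies; in the solvent model no structure is relaxed again: reactants and products stand as optimised in the gas phase.

The reaction energies in the gas phase are -34.4 kcal/mol (the formyl member) and -38.3 kcal/mol (the methyl member): a difference of 3.9 kcal/mol, and the methyl member lies lower.

In a conductor-like polarizable continuum model of toluene the formyl member shows a reaction energy of -32.1 kcal/mol, the methyl member one of -36.9 kcal/mol: a difference of 4.8 kcal/mol, and the methyl member lies lower.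

The difference, the methyl member's reaction energy less the formyl member's, is itself a reaction energy: that of a formal exchange, the methyl member's reaction run forwards and the formyl member's run backwards.

The formyl member's reaction energy shifts by +2.3 kcal/mol between the gas phase and the conductor-like model of toluene; the methyl member's shifts by +1.4 kcal/mol; the difference between the two changes by 0.9 kcal/mol, from -3.9 kcal/mol to -4.8 kcal/mol.

For 542 counted pairs from 654 reactions of the class, 0.4 kcal/mol is the median size of a difference's change, 2.2 kcal/mol that of a reaction energy's shift; in eight pairs out of ten the change is 0.8 kcal/mol or less; ranking is possible in the gas phase for 389 pairs: in the conductor-like model of toluene the ranking comes out the same in 359, opposite in none, too close to call in 30; the pairs counted for the class include this pair.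

In the case of one more pair from this class, the difference in the conductor-like model of toluene can be put equal to the one in the gas phase, a rule that is off by 0.8 kcal/mol or less eight times out of ten; the ranking is kept in 359 of 389 ranked pairs; single reaction energies are shifted at least twice as much, 2.2 kcal/mol against 0.4 kcal/mol in the median; what is measured is the change of medium, not the error of the continuum model.

In this pair the difference changes by 0.9 kcal/mol, outside the rule's 0.8 kcal/mol; and the methyl member keeps the lower reaction energy from the gas phase to the conductor-like model of toluene.

How often such an estimate holds was counted on some computed cases of the class; for further cases it may hold less often.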